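What happens at the reacting atoms in the step `COC(=O)C[C:1]#[N+:8][S-:5].CC(=O)O[CH:4]=[CH2:2]>>COC(=O)C[C:1]1=[N:8][S:5][C@H:4](OC(C)=O)[CH2:2]1`, and how high is its barrier?

The bonds to be made are C1-C2 and S5-C4, and no bond breaks outright: C1-N8 drops to a double bond, and C2-C4 drops to a single bond. One reactant, `COC(=O)C[C:1]#[N+:8][S-:5]`, is a nitrile sulfide. Its reacting unit is the chain of C1, N8 and S5: C1 is triple-bonded to N8, N8 bears a formal positive charge, and S5 bears a formal negative charge. C1 also carries a methylene group, and that methylene group is attached to the methyl ester. The other reactant, `[CH2:2]=[CH:4]OC(C)=O`, is vinyl acetate. Its carbon-carbon double bond is C2-C4, where C2 is the terminal methylene carbon and C4 is the carbon that bears one hydrogen and the acetate oxygen. The step therefore joins a three-atom unit to a two-atom unit, and the two ends of the chain, C1 and S5, are the atoms that take up new bonds. The drawn product, `COC(=O)C[C:1]1=[N:8][S:5][C@H:4](OC(C)=O)[CH2:2]1`, has a five-membered ring that runs C1, N8, S5, C4, C2 and back to C1. In that ring, C1 is double-bonded to N8 and still carries the side chain with the ester. S5 is bonded to N8 and to C4, so sulfur ends up on the carbon with the acetate group, while C2 is now a ring methylene bonded to C1. C4 is a stereocentre as drawn, and the formal charges on N8 and S5 are gone.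

Each number in a solvent rests on single points at the gas-phase geometries, in electronic energy at B3LYP-D3(BJ)/def2-SVP, and is set against the gas phase; the barrier is counted from the complex of the two partners; up to 0.5 kcal/mol counts as about the same. The calculation finds a barrier of 11.2 kcal/mol in the gas phase for this step. The ester group and the acetate group pass through the step with their bonds as drawn. For acetonitrile, the conductor-like model raises the barrier by 0.9 kcal/mol; SMD raises it by 0.9 kcal/mol. For toluene, the conductor-like model raises the barrier by 0.4 kcal/mol; SMD raises it by 0.6 kcal/mol: the first counts as about the same as in the gas phase. Between the two solvents in the conductor-like model the barrier differs by 0.5 kcal/mol, which counts as about the same. Charges are IAO charges. The labelled atoms are C1, N8 and S5 of the nitrile sulfide and C2 and C4 of the vinyl acetate; at them C1-C2 and S5-C4 form, C1-N8 drops to a double bond, and C2-C4 drops to a single bond. At the transition state the labelled atoms bear about as much charge, signs aside, as at the reactant end of the path. Take 100 steps computed alike whose labelled atoms bear about as much charge, signs aside, at the transition state: acetonitrile in the conductor-like model lowers the barrier in 47 of them, leaves it about the same in 35 and raises it in 18; this step is among the 18 with the higher barrier; in SMD acetonitrile raises this step's barrier.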